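`COC(=O)[C:1](C#N)=[N+:4]=[N-:3].FC(F)(F)[N:9]=[CH2:8]`

Study notes on one step, for later. Five atoms form the ring in which the bonds change: C1, N4, N3, N9 and C8. As drawn, the reaction is `COC(=O)[C:1](C#N)=[N+:4]=[N-:3].FC(F)(F)[N:9]=[CH2:8]>>COC(=O)[C@@:1]1(C#N)[N:4]=[N:3][N:9](C(F)(F)F)[CH2:8]1`. The step drawn here, read from left to right, is a 1,3-dipolar cycloaddition of a diazo compound to an imine.

Left side, partner by partner. In `COC(=O)[C:1](C#N)=[N+:4]=[N-:3]`, C1 carries the ester group and the cyano group and is double-bonded to N4. N4 has the formal plus charge, and N3, at the end of the chain, has the formal minus charge. In `[CH2:8]=[N:9]C(F)(F)F`, N9 carries the trifluoromethyl group and is double-bonded to the methylene carbon C8.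

Now the right side, `COC(=O)[C@:1]1(C#N)[CH2:8][N:9](C(F)(F)F)[N:3]=[N:4]1`. Two bonds form: C1-C8 joins the two carbon ends, and N3-N9 joins the terminal nitrogen N3 to N9. C1-N4 drops to a single bond. C8-N9 drops to a single bond. The drawn product has a five-membered ring running C1, N4, N3, N9, C8, with a double bond between N4 and N3 and no formal charges. C1 now holds four groups, namely the ester group, the cyano group, N4 and C8, and it is drawn as a stereocentre. The trifluoromethyl group stays on N9, and the methylene carbon C8 now links C1 to N9.

What the drawings leave open is the path between them. Two conventions for what comes next: the charges are IAO charges and the bond orders are of Wiberg's kind, in the IAO basis. The level is B3LYP-D3(BJ)/def2-SVP in the gas phase, the energies are given in electronic energy and a barrier is counted from the complex of the two partners, unless something else is named.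

Take the pairs C1-C8 and N3-N9 on the path: at 1% of the stretch of the path in which the bonds change, the electronic energy at B3LYP-D3(BJ)/def2-SVP in the gas phase is 12.4 kcal/mol above the complex of the two partners, with C1-C8 at 2.56 Å (bond order 0.07), N3-N9 at 2.60 Å (0.04).

Where does the transition state lie? The transition state is reached at 39% of the stretch of the path in which the bonds change. How high does the path go there? In the calculation the climb comes out as a barrier of 26.3 kcal/mol at B3LYP-D3(BJ)/def2-SVP in the gas phase, in electronic energy, above the complex of the two partners. Right beside it stands a barrier of 26.7 kcal/mol at ωB97M-V/def2-TZVP//B3LYP-D3(BJ)/def2-SVP in the gas phase, in electronic energy, above the complex of the two partners. How far have the two forming bonds come at that point? The two forming bonds have made 40% of their change in bond order at the transition state, on average: by that measure (under 40% early, over 60% late) it is central; where it lies on the way, in per cent of the stretch, is another measure.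

Do C1-C8 and N3-N9 change together or one after the other? Along the path C1-C8 changes before N3-N9. On the timing of each bond, C1-C8 has made half of its change by 38% of the stretch of the path in which the bonds change, and N3-N9 has made half of its change by 56% of that stretch. Which of the two has come further at the transition state? At the transition state, N3-N9 is less advanced than C1-C8. The path runs in one stage.

Back to the pairs C1-C8 and N3-N9: at 100% of the stretch of the path in which the bonds change, the electronic energy at B3LYP-D3(BJ)/def2-SVP in the gas phase is 2.9 kcal/mol above the complex of the two partners, with C1-C8 at 1.55 Å (bond order 0.95), N3-N9 at 1.42 Å (1.03). At 100% of that stretch the path is not yet at its end: the energy there lies 5.3 kcal/mol above the minimum at the product end of the path. The calculation gives a -2.4 kcal/mol reaction energy at B3LYP-D3(BJ)/def2-SVP in the gas phase, in electronic energy, between the minima at the two ends of the path.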